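`Fc1ccc([NH2+:8][BH3-:1])cc1.C[N:6]=[CH2:9]>>Fc1ccc([NH:8][BH2:1])cc1.C[NH:6][CH3:9]`

`c1ccc(C[NH2+:8][BH3-:1])cc1.C[N:6]=[CH2:9]>>c1ccc(C[NH:8][BH2:1])cc1.C[NH:6][CH3:9]`

One class holds both reactions shown: taken from left to right as drawn, either one is a transfer of two hydrogens from an amine borane to an imine.

One swap separates the two: the group on N8 is 4-fluorophenyl in the 4-fluorophenyl member and benzyl in the benzyl member. Left-hand side of each: an amine borane, with a formal plus on N8 and a formal minus on B1, where B1 carries H1 and N8 carries H8. Beside it stands the imine, with a double bond between C9 and N6 and a methyl group on N6. Right-hand side of each: a neutral compound with B1 bonded to N8, plus dimethylamine. The bond changes are the same for both members. H8-N6 forms and H1-C9 forms, so the right-hand side has two bonds to hydrogen that the left-hand side lacks. H8-N8 breaks and B1-H1 breaks. C9-N6 drops to a single bond. The changed group stands on N8 on both sides of both reactions, so it sits directly on an atom whose bonds change. In the 4-fluorophenyl member, a ring carbon is bonded to N8, and the fluorine stands para to that carbon, across the ring. In the benzyl member, a methylene carbon is bonded to N8, and the phenyl ring is attached to that methylene carbon, one atom away from N8.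

A reaction energy is, for both members, the difference between the separate, relaxed molecules of the two sides, left-hand side subtracted from right-hand side; reaction energies are ranked with their signs, the more negative being the lower, and not ranked at 1.0 kcal/mol or less apart; the four reaction energies are electronic energies, computed for the gas phase; reactants and products keep the structures optimised at B3LYP-D3(BJ)/def2-SVP, at whichever level their energy is computed.

At B3LYP/def2-SVP the 4-fluorophenyl member shows a reaction energy of -36.1 kcal/mol, the benzyl member one of -29.8 kcal/mol: the 4-fluorophenyl member is lower in reaction energy by 6.3 kcal/mol.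

The reaction energies at B3LYP-D3(BJ)/def2-SVP are -35.1 kcal/mol (the 4-fluorophenyl member) and -29.2 kcal/mol (the benzyl member), so that the 4-fluorophenyl member lies 5.9 kcal/mol lower.

The difference, the benzyl member's reaction energy less the 4-fluorophenyl member's, is itself a reaction energy: that of a formal exchange, the benzyl member's reaction run forwards and the 4-fluorophenyl member's run backwards.

The 4-fluorophenyl member's reaction energy shifts by +1.0 kcal/mol between B3LYP/def2-SVP and B3LYP-D3(BJ)/def2-SVP; the benzyl member's shifts by +0.6 kcal/mol: the difference goes from +6.3 kcal/mol to +5.9 kcal/mol, a change of 0.4 kcal/mol.

For this class the count runs over 152 pairs, which draw on 126 reactions: a reaction energy shifts by 0.3 kcal/mol in the median, a difference by 0.2 kcal/mol (sizes only); eight in ten differences change by 0.7 kcal/mol at most; of 98 pairs with a lower member at B3LYP/def2-SVP, that member is still the lower at B3LYP-D3(BJ)/def2-SVP in 90, the other one in none, and the call is too close in 8; this pair was itself counted for the class.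

On a further pair from this class, take the difference as it stands at B3LYP/def2-SVP and use that value at B3LYP-D3(BJ)/def2-SVP: eight pairs out of ten stay within 0.7 kcal/mol; in 90 of the 98 ranked pairs the lower member stays the same; for a single reaction energy the median shift is 0.3 kcal/mol: above a difference's 0.2 kcal/mol, yet under twice that; the accuracy of either level is not what these counts test.

The rule, applied to this pair, misses by 0.4 kcal/mol, within the 0.7 kcal/mol allowed; at B3LYP/def2-SVP as at B3LYP-D3(BJ)/def2-SVP, the lower reaction energy belongs to the 4-fluorophenyl member.

How often such an estimate holds was counted on some computed cases of the class; for further cases it may hold less often.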